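`[CH:3]#[N+:6][S-:5].C[CH:2]=[O:8]>>C[C@@H:2]1[S:5][N:6]=[CH:3][O:8]1`

`FC(F)(F)[C:3]#[N+:6][S-:5].C[CH:2]=[O:8]>>C[C@@H:2]1[S:5][N:6]=[C:3](C(F)(F)F)[O:8]1`

The two reactions drawn here belong to one class: read from left to right, each is a 1,3-dipolar cycloaddition of a nitrile sulfide to a carbonyl group.

In the hydrogen member and the trifluoromethyl member alike, the carbonyl partner is acetaldehyde, with C2 doubly bonded to O8 and carrying a methyl group and a hydrogen atom. The dipole in each is an open chain of three atoms, C3, N6 and S5, drawn with a triple bond from C3 to N6, a positive formal charge on N6 and a negative formal charge on S5. The same two bonds form in each reaction: C3-O8 joins the carbon end of the chain to the carbonyl oxygen, and S5-C2 joins its sulfur end to the carbonyl carbon. As drawn, no bond breaks. C3-N6 drops to a double bond, O8-C2 drops to a single bond, and neither product carries a formal charge. The one group that differs stands on C3: the hydrogen member has a hydrogen atom there, the trifluoromethyl member a trifluoromethyl group attached through its carbon. C3 is itself a reacting atom, the carbon of the new bond C3-O8. Each product is a five-membered ring of one sulfur, one nitrogen, one oxygen and two carbon atoms. Its atoms run C2, S5, N6, C3, O8 and back to C2, and C2 is now a stereocentre.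

All barriers here are electronic energies in the gas phase; either member's barrier starts from the separated molecules; one set of geometries, from B3LYP-D3(BJ)/def2-SVP, serves both levels; two barriers that lie 1.0 kcal/mol or less apart count as too close to call.

At M06-2X/def2-TZVP one finds a barrier of 7.5 kcal/mol for the hydrogen member and of 5.4 kcal/mol for the trifluoromethyl member; between the two lies a gap of 2.1 kcal/mol, the trifluoromethyl member being the lower.

The barriers at ωB97M-V/def2-TZVP are 6.2 kcal/mol for the hydrogen member and 4.0 kcal/mol for the trifluoromethyl member; between the two lies a gap of 2.2 kcal/mol, the trifluoromethyl member being the lower.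

Set against M06-2X/def2-TZVP, ωB97M-V/def2-TZVP moves the hydrogen member's barrier by -1.3 kcal/mol and the trifluoromethyl member's by -1.4 kcal/mol; the trifluoromethyl member's barrier less the hydrogen member's makes a gap of -2.1 kcal/mol before the change and of -2.2 kcal/mol after, a move of 0.1 kcal/mol.

For the 31 pairs counted in this class, which 31 reactions make up, a barrier's move has a median size of 1.9 kcal/mol, a gap's move one of 0.4 kcal/mol, and eight of ten gaps move by no more than 0.6 kcal/mol; of the 25 pairs whose gap is called at M06-2X/def2-TZVP, the order is kept at ωB97M-V/def2-TZVP by 25, turned round by none and too close to call for none; this pair is one of those counted.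

With a further pair of the class in view, what the gap is at M06-2X/def2-TZVP serves as the estimate at ωB97M-V/def2-TZVP, and 0.6 kcal/mol is what eight of ten keep within; a barrier by itself moves by 1.9 kcal/mol in the median, at least twice as far as a gap (0.4 kcal/mol); these numbers are on the change of level alone, not on how true either level is.

This pair's gap moves by 0.1 kcal/mol, within the 0.6 kcal/mol that eight of ten keep; the pair's order holds: the trifluoromethyl member has the lower barrier at M06-2X/def2-TZVP and at ωB97M-V/def2-TZVP.

How often such an estimate holds was counted on some computed cases of the class; for further cases it may hold less often.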